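In `[CH2:6]=[CH:3]/[CH:8]=[CH:1]/[N+](=O)[O-]` the nitro group sits on C1, which is one end of a chain of four carbons, and the other end of that chain, C6, is a methylene end. In `[CH2:2]=[C:7](C)C(C)=O` the carbon C7 carries a methyl group and an acetyl group, and its double-bond partner C2 is a methylene end. The reaction as drawn is `O=[N+]([O-])/[CH:1]=[CH:8]/[CH:3]=[CH2:6].CC(=O)[C:7](C)=[CH2:2]>>CC(=O)[C@:7]1(C)[CH2:6][CH:3]=[CH:8][C@@H:1]([N+](=O)[O-])[CH2:2]1`.

As drawn, from left to right, this step is a Diels-Alder reaction.

Two bonds form, C6-C7 and C1-C2, and the product contains a six-membered ring of C7, C6, C3, C8, C1 and C2. In that ring C2 stands between the carbon with the nitro group and the carbon with the acetyl and methyl groups. C3-C8 rises to a double bond, and C6-C3, C8-C1 and C7-C2 each drop to a single bond.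

The saddle point and the minima on both sides were optimised at B3LYP-D3(BJ)/def2-SVP in the gas phase, and B3LYP-D3(BJ)/def2-TZVP and M06-2X/6-31G(d) enter as single points on those geometries. At this saddle point the reacting atoms form a ring of six atoms; its shape is exo, with the acetyl group as the reference group, and s-cis at the carbonyl group on C7. How high is the barrier of this one saddle point, and how far does the number differ from level to level? What does the reaction energy come to at each of them?

Energies are given in electronic energy at B3LYP-D3(BJ)/def2-SVP in the gas phase, unless something else is named, and a barrier is counted from the separated molecules. The geometry's own level gives the step a 12.0 kcal/mol barrier in electronic energy above the separated molecules at B3LYP-D3(BJ)/def2-SVP in the gas phase. Changing the basis set and keeping the functional, the calculation arrives at a 16.4 kcal/mol barrier in electronic energy above the separated molecules at B3LYP-D3(BJ)/def2-TZVP//B3LYP-D3(BJ)/def2-SVP in the gas phase. Changing both functional and basis set, the step shows a 14.4 kcal/mol barrier in electronic energy above the separated molecules at M06-2X/6-31G(d)//B3LYP-D3(BJ)/def2-SVP in the gas phase.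

Now the reaction energies, in the same order of levels. The closure of the ring carries a reaction energy in electronic energy between the separate, relaxed molecules of the two sides at B3LYP-D3(BJ)/def2-SVP in the gas phase that comes to -43.1 kcal/mol. Next comes a reaction energy in electronic energy between the separate, relaxed molecules of the two sides at B3LYP-D3(BJ)/def2-TZVP//B3LYP-D3(BJ)/def2-SVP in the gas phase that comes to -34.5 kcal/mol. The last entry for this step is a reaction energy in electronic energy between the separate, relaxed molecules of the two sides at M06-2X/6-31G(d)//B3LYP-D3(BJ)/def2-SVP in the gas phase that comes to -49.5 kcal/mol.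

How large is each shift of the barrier against the geometry's own level? Going from B3LYP-D3(BJ)/def2-SVP to B3LYP-D3(BJ)/def2-TZVP//B3LYP-D3(BJ)/def2-SVP, in electronic energy in the gas phase, raises the barrier, counted from the separated molecules, by 4.4 kcal/mol. Going from B3LYP-D3(BJ)/def2-SVP to M06-2X/6-31G(d)//B3LYP-D3(BJ)/def2-SVP, in electronic energy in the gas phase, raises the barrier, counted from the separated molecules, by 2.4 kcal/mol. Outside that comparison, ωB97M-V/def2-TZVP, which benchmarks usually find more accurate, gives this step a barrier of 18.7 kcal/mol and a reaction energy of -45.7 kcal/mol on the same geometries.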